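Notes to self, structures first: `Fc1cccc2C[N:1](Cc12)C(C)(C)CCc1cc(OC(C)C)c(cc1)O.c1cc(ccc1[CH2:4][Br:6])F>>CC(C)Oc1cc(CCC(C)(C)[N@@+:1]2([CH2:4]c3ccc(F)cc3)Cc3cccc(F)c3C2)ccc1O.[Br-:6]`. Call the molecule on the left that holds N1 the substrate, and the one that holds C4 the fluorobenzyl bromide. N1 carries three carbon groups and no hydrogen: two ring methylene carbons, plus a carbon bearing two methyl groups and the chain out to the benzene ring with the hydroxy and isopropoxy groups. That nitrogen ring has five members and is fused to a benzene ring bearing fluorine. C4 is a methylene carbon with two hydrogens, Br6 and a para-fluorophenyl ring. N1-C4 forms and C4-Br6 breaks. In the product N1 is an ammonium centre with four carbon groups, and Br6 stands alone as bromide.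

The drawing shows an SN2 attack on an alkyl halide by a tertiary amine.

Open questions. How long are the two changing bonds at the transition state? How far has each one changed there? What happens to the charge of each partner? What is the barrier?

Lengths come in pairs, so I need the reference values too. In the reactant the computation returns C4-Br6 measuring 1.96 Å at the start of the path, and in the product it has N1-C4 at 1.55 Å at the end of the path. The optimised structure between them has lengths of 1.98 Å for N1-C4 and 2.69 Å for C4-Br6 at the saddle.

Now the extent of bonding. Wiberg bond orders and charges are from GFN2-xTB. The computed values are a bond order of 0.39 for N1-C4 at the saddle point and a bond order of 0.39 for C4-Br6.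

Which partner hands over charge, and which receives it? The substrate has given up charge at the transition state, and the fluorobenzyl bromide has taken up charge at the transition state.

Last question, the height.

Behind energies and geometries stands a neural network potential, OrbMol v2. For the energies, the scale is gas-phase free energy (1 atm, 298 K, Grimme's treatment of low modes), from the two partners' complex, if nothing else is said. The climb comes out as a 33.6 kcal/mol barrier. One starting conformer lies behind the barrier. The potential imitates ωB97M-V/def2-TZVPD.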